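What can be read off the drawing before any energy is known? In `FC(F)(F)[C:9]#[N+:6][O-:4]` the carbon C9 carries a trifluoromethyl group and is joined through N6 to the oxygen O4, which bears the formal negative charge. In `O=[N+]([O-])/[CH:2]=[CH:1]/C(F)(F)F` the alkene carbon C2 carries the nitro group and C1 carries a second trifluoromethyl group. The product `O=[N+]([O-])[C@H:2]1[O:4][N:6]=[C:9](C(F)(F)F)[C@@H:1]1C(F)(F)F` is a five-membered ring. To reach it, C9-C1 forms and O4-C2 forms, C9-N6 drops to a double bond, and C1-C2 drops to a single bond. The reacting atoms make up a ring of five atoms at the saddle point.

How high should the climb be? The forecaster reasoned that the nitro group and the trifluoromethyl group make the alkene a good acceptor. It reasoned that the dipole is made electron-poor by its own trifluoromethyl group, so that the two partners would be poorly paired and the barrier should not be very low. The forecaster argued that such a dipole needs little distortion, and it expected the two neighbouring trifluoromethyl groups to add some cost. For the reaction energy the forecaster reasoned that two pi bonds are traded for two sigma bonds and that the dipole gives up its high-energy character, so a large release of energy was expected.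

A number means nothing until its convention is fixed: the level is ωB97M-V/def2-TZVP//B3LYP-D3(BJ)/def2-SVP in the gas phase and the energies are given in electronic energy, unless something else is named; a barrier is counted from the separated molecules. With that settled, the saddle point stands for a 10.1 kcal/mol barrier in electronic energy above the separated molecules at ωB97M-V/def2-TZVP//B3LYP-D3(BJ)/def2-SVP in the gas phase. On the height of the climb: the blind forecast of 12.0 kcal/mol for the barrier in electronic energy above the separated molecules at ωB97M-V/def2-TZVP//B3LYP-D3(BJ)/def2-SVP in the gas phase was 1.9 kcal/mol too high, which counts as a hit. The other side of the path ends with a -54.2 kcal/mol reaction energy in electronic energy between the separate, relaxed molecules of the two sides at ωB97M-V/def2-TZVP//B3LYP-D3(BJ)/def2-SVP in the gas phase. The blind forecast of -42.0 kcal/mol for the reaction energy in electronic energy between the separate, relaxed molecules of the two sides at ωB97M-V/def2-TZVP//B3LYP-D3(BJ)/def2-SVP in the gas phase was 12.2 kcal/mol too high.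

From where else can the same saddle point be counted? The two partners form a complex on their way, and from that starting point the calculation finds a 14.6 kcal/mol barrier in electronic energy above the complex of the two partners at ωB97M-V/def2-TZVP//B3LYP-D3(BJ)/def2-SVP in the gas phase. At the level of the geometry itself, counted from the complex of the two partners the barrier in electronic energy at B3LYP-D3(BJ)/def2-SVP in the gas phase is 7.1 kcal/mol higher than counted from the separated molecules. The depth of the complex is no sharp number here: in a double-zeta basis close partners borrow each other's basis functions, and that lowers both the complex and the transition state by a few kcal/mol against the separated molecules.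

What do other levels say on the same geometries? Set side by side, the barrier in electronic energy above the separated molecules in the gas phase, always with the saddle point and the minima on both sides as optimised at B3LYP-D3(BJ)/def2-SVP, comes to 5.0 kcal/mol at B3LYP-D3(BJ)/def2-SVP, 7.1 kcal/mol at M06-2X/6-31G(d), 12.6 kcal/mol at M06-2X/def2-TZVP, 9.1 kcal/mol at PBE0-D3(BJ)/def2-TZVP and 10.1 kcal/mol at ωB97M-V/def2-TZVP. Against the geometry's own level the shifts can be stated one at a time: in electronic energy in the gas phase, the change from B3LYP-D3(BJ)/def2-SVP to M06-2X/6-31G(d)//B3LYP-D3(BJ)/def2-SVP raises the barrier, counted from the separated molecules, by 2.1 kcal/mol. With the other basis for the same functional, in electronic energy in the gas phase, the change from B3LYP-D3(BJ)/def2-SVP to M06-2X/def2-TZVP//B3LYP-D3(BJ)/def2-SVP raises the barrier, counted from the separated molecules, by 7.6 kcal/mol. Lastly, in electronic energy in the gas phase, the change from B3LYP-D3(BJ)/def2-SVP to PBE0-D3(BJ)/def2-TZVP//B3LYP-D3(BJ)/def2-SVP raises the barrier, counted from the separated molecules, by 4.1 kcal/mol.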